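In `N[CH:3]=[O:8].C=[CH:5][NH:6]O>>C=[CH:5][O:8][C@@H:3](N)[NH:6]O` the bonds to be made are N6-C3 and C5-O8, the bond to be broken is N6-C5, and C3-O8 drops to a single bond. By its class are meant the steps of two public data sets, computed anew, that share its pattern of bonds formed, broken and changed in order between the same elements. One reactant, `N[CH:3]=[O:8]`, is formamide: C3 is its carbonyl carbon, which bears one hydrogen and an amino group and is joined to O8 by a double bond. The other reactant, `C=[CH:5][NH:6]O`, is a hydroxylamine with a vinyl group on its nitrogen. N6 bears one hydrogen and a hydroxyl group besides its bond to C5. C5 is the inner carbon of the vinyl group, with one hydrogen and a double bond to a methylene end. The two molecules are joined at two sites: the hydroxylamine nitrogen N6 attaches to the carbonyl carbon C3, and the carbonyl oxygen O8 attaches to the vinyl carbon C5. N6-C5 breaks in the same step, so the vinyl group leaves nitrogen and ends up on oxygen. No hydrogen changes its place in the drawn equation, and the amino group, the hydroxyl group and the double bond of the vinyl group stand unchanged on both sides. At the saddle point the reacting atoms form a ring of four atoms, with N6, C3, O8 and C5 in that order around it. In the product, `C=[CH:5][O:8][C@@H:3](N)[NH:6]O`, C3 is a saturated stereocentre bearing hydrogen, the amino group, O8 and N6, and O8 is an ether oxygen between C3 and the vinyl group. Gas phase, electronic energies, barriers from the separated molecules; the geometries come from B3LYP-D3(BJ)/def2-SVP. Between M06-2X/def2-TZVP and ωB97M-V/def2-TZVP this step's barrier moves by -0.9 kcal/mol: from 54.0 kcal/mol to 53.1 kcal/mol. Its class, 121 steps computed alike, has a median of -1.0 kcal/mol for that change, with eight of ten from -2.4 kcal/mol to -0.1 kcal/mol: this step lies inside that span. For a next step of this class computed alike: add the class's median to the barrier at M06-2X/def2-TZVP and allow for 1.4 kcal/mol: in eight of ten or more of these steps the sum lay that near the barrier at ωB97M-V/def2-TZVP. For this step too the sum came within the allowance: 53.0 kcal/mol, 0.1 kcal/mol from its barrier at ωB97M-V/def2-TZVP; taken as it is, the barrier at M06-2X/def2-TZVP misses that at ωB97M-V/def2-TZVP by 0.9 kcal/mol; this step is one of the 121 steps counted.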